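`O=[C:5]=[CH:9]Br.COC[CH:7]=[O:3]`

C9-C7 and C5-O3 are the two bonds you have to make here, and you can read them off the reaction as drawn: `O=[C:5]=[CH:9]Br.COC[CH:7]=[O:3]>>COC[C@H:7]1[C@H:9](Br)[C:5](=O)[O:3]1`. As drawn, from left to right, this step is a [2+2] cycloaddition of a ketene with a carbonyl compound to a beta-lactone.

Take it atom by atom with me. What is the molecule on the left? It is bromoketene. Its central carbon, C5, has a double bond on one side to an oxygen that carries no label, and a double bond on the other side to C9. And what sits on C9? A bromine and a hydrogen. The second molecule is methoxyacetaldehyde. C7 is its aldehyde carbon, with a double bond to O3. C7 also bears a hydrogen and a methylene group, and that methylene group holds a methoxy group. The ether oxygen therefore stands one carbon away from C7.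

Now, what changes between these atoms? C9-C7 forms, joining the carbon that bears the bromine to the aldehyde carbon. C5-O3 forms, joining the central ketene carbon to the aldehyde oxygen. Next, look at the double bonds that these atoms start with. C9-C5 drops to a single bond. C7-O3 drops to a single bond. Does any bond break outright? None does: both of these links stay in the product as single bonds. The double bond from C5 to its unlabelled oxygen stays as drawn.

Now count the ring in the product: three carbons and one oxygen make four ring atoms. Walk round it and you go from C7 to C9, from C9 to C5, from C5 to O3, and from O3 back to C7. What does each ring atom carry? C5 carries the carbonyl oxygen outside the ring. C9 keeps its bromine and its hydrogen. C7 keeps its hydrogen and the methoxymethyl chain. O3 carries nothing beyond its two ring bonds. Both C7 and C9 are drawn as stereocentres in the product.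

So you have four reacting atoms, two new bonds and two double bonds reduced to single ones. How high is the climb, and how far along have the two new bonds come at its top?

Energies are electronic, at B3LYP-D3(BJ)/def2-SVP in the gas phase, counted from the complex of the two partners; how far a bond has come means the share made of its change in Wiberg bond order between the path's two ends. This step's barrier is 19.6 kcal/mol and its reaction energy -30.3 kcal/mol. At the saddle point C9-C7 measures 2.34 Å (bond order 0.28) and C5-O3 measures 1.76 Å (bond order 0.45). At the saddle point the two forming bonds have come 36% of their way on the mean; its class, 342 steps computed alike, has a median of 34%, with eight of ten from 29% to 41%: this step lies inside that span. Halved at the median of their reaction energies, -30.7 kcal/mol, these steps show a median of 32% at the saddle points of the more downhill half and of 36% in the other half: 4 points apart, the more downhill half the less far along, but step by step the tie is weak (a correlation of +0.33 between reaction energy and progress; under +0.50): in this class the two halves do not part clearly; this step is of the less downhill half. Three classes, computed alike and ordered by their median reaction energies, each with that median and, behind it, the median of how far the bonds have come at its saddle points: 165 steps of the kind a Curtius rearrangement: -47.7 kcal/mol, 35%; this step's own class, 342 steps: -30.7 kcal/mol, 34%; 46 steps of the kind a 1,3-shift of a silyl group from nitrogen to oxygen: +9.2 kcal/mol, 51%. A next step of this step's class has 7 points to allow for around the class's median: eight of ten or more of its steps keep within that. At the more reliable ωB97M-V/def2-TZVP the median reaction energy for the Curtius rearrangement would be about -56 kcal/mol in place of -47.7 kcal/mol.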